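`C/[N:6]=[C:8](C)/[CH:7]=[C:1](/C)[O:4][C:9](=O)c1ccoc1>>C[N:6](/[C:8](C)=[CH:7]\[C:1](C)=[O:4])[C:9](=O)c1ccoc1`

`C/[N:6]=[C:8](C)/[CH:7]=[C:1](/C)[O:4][C:9](=O)c1cccnc1>>C[N:6](/[C:8](C)=[CH:7]\[C:1](C)=[O:4])[C:9](=O)c1cccnc1`

Each of the two reactions drawn here, read from left to right, is a 1,5-shift of an acyl group from oxygen to nitrogen.

The two structures differ in one group, the ring bonded directly to C9: a 3-furyl group in the 3-furyl member, a 3-pyridyl group in the 3-pyridyl member. The 3-furyl group is a five-membered ring with one oxygen atom, the 3-pyridyl group a six-membered ring with one nitrogen atom, and in each ring one carbon stands between that heteroatom and the ring carbon bonded to C9. Each reactant is an enol ester that also holds an imine. C9 is a carbonyl carbon bonded to O4, and O4 stands on C1, which carries a methyl group and is double-bonded to C7. C7 bears one hydrogen and is joined to C8, which carries a methyl group and is double-bonded to N6, and N6 has a methyl group of its own. In both reactions the bond N6-C9 forms and O4-C9 breaks, with C9, the carrier of the ring, at one end of each. Along the chain, N6-C8 drops to a single bond, C8-C7 rises to a double bond, C7-C1 drops to a single bond and C1-O4 rises to a double bond. Each product is an amide at N6, with C9 bonded to N6, and a ketone at C1, with C8 double-bonded to C7.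

The geometries come from B3LYP-D3(BJ)/def2-SVP for both levels; the kind of energy and the medium stay the same throughout: electronic energy, in the gas phase; for either member a barrier is the height above the reactant at its lowest located minimum; which barrier is the lower is said only for gaps over 1.0 kcal/mol.

At B3LYP-D3(BJ)/def2-SVP the barrier is 6.8 kcal/mol for the 3-furyl member and 5.6 kcal/mol for the 3-pyridyl member, a gap of 1.2 kcal/mol with the 3-pyridyl member as the lower.

The barriers at ωB97M-V/def2-TZVP are 8.1 kcal/mol for the 3-furyl member and 6.7 kcal/mol for the 3-pyridyl member: the 3-pyridyl member has the lower barrier, by 1.4 kcal/mol.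

Between B3LYP-D3(BJ)/def2-SVP and ωB97M-V/def2-TZVP the two barriers move by +1.3 kcal/mol (the 3-furyl member) and +1.1 kcal/mol (the 3-pyridyl member); taken as the 3-pyridyl member's barrier less the 3-furyl member's, the gap is -1.2 kcal/mol at B3LYP-D3(BJ)/def2-SVP and -1.4 kcal/mol at ωB97M-V/def2-TZVP, a move of 0.2 kcal/mol.

With 171 pairs of 150 reactions of this class counted, the median size of a barrier's move is 2.8 kcal/mol, that of a gap's move 0.5 kcal/mol; 1.2 kcal/mol or less is the move of eight gaps in ten; 103 of the pairs have a gap that is called at B3LYP-D3(BJ)/def2-SVP: at ωB97M-V/def2-TZVP the order is kept in 93 of these, turned round in none and too close to call in 10; this pair is among those counted.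

With a further pair of the class in view, carry the gap over from B3LYP-D3(BJ)/def2-SVP to ωB97M-V/def2-TZVP unchanged and allow 1.2 kcal/mol, which covers eight cases of ten; a barrier by itself moves by 2.8 kcal/mol in the median, at least twice as far as a gap (0.5 kcal/mol); none of these numbers says how accurate either level is.

Here the gap moves by 0.2 kcal/mol, which is within the allowance of 1.2 kcal/mol; the order of the two holds, with the 3-pyridyl member the lower at B3LYP-D3(BJ)/def2-SVP as at ωB97M-V/def2-TZVP.

How often such an estimate holds was counted on some computed cases of the class; for further cases it may hold less often.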